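`CC[C@@H]1C[N:7]([Si:5](C)(C)C)[C:9]1=[O:4]`

What is the barrier of the step drawn below, and which of the numbers that could carry that name is meant? The reactant holds a four-membered ring of three carbons and one nitrogen. N7 carries a trimethylsilyl group with its silicon Si5, and next to N7 in the ring stands the carbonyl carbon C9 with its oxygen O4. An ethyl group sits on the ring carbon bonded to C9.

The reaction as drawn is `CC[C@@H]1C[N:7]([Si:5](C)(C)C)[C:9]1=[O:4]>>CC[C@@H]1C[N:7]=[C:9]1[O:4][Si:5](C)(C)C`. As drawn, from left to right, this step is a 1,3-shift of a silyl group from nitrogen to oxygen. Si5-O4 forms and Si5-N7 breaks in the same step, while N7-C9 rises to a double bond and C9-O4 drops to a single bond.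

One would expect silicon to sit roughly pentacoordinate between N7 and O4 at the saddle point. The forecaster reasoned that silicon would tolerate such an arrangement and that the electronic reorganisation would be small. It expected distorted angles at silicon and at carbon to cost energy, and it expected the silicon-nitrogen cleavage to be costly too. It thought the rigid ring would keep the angle at C9 from opening to help the bridge, but it mistook the direction, since the bridge needs the N7-C9-O4 angle to close. For the reaction energy, a stronger silicon-oxygen bond should favour the product. The forecaster reasoned that the loss of amide-type stabilisation should count against the product. A double bond inside so small a ring would force poor angles on the ring atoms. The forecaster concluded that these costs should outweigh the gain and that the product should lie above the reactant.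

What follows is electronic energy at ωB97M-V/def2-TZVP on geometries from B3LYP-D3(BJ)/def2-SVP in the gas phase wherever nothing else is named, with each barrier counted from the reactant at its lowest located minimum. The calculation gives a barrier of 35.0 kcal/mol in electronic energy above the reactant at its lowest located minimum at ωB97M-V/def2-TZVP//B3LYP-D3(BJ)/def2-SVP in the gas phase. The blind forecast of 32.0 kcal/mol for the barrier in electronic energy above the reactant at its lowest located minimum at ωB97M-V/def2-TZVP//B3LYP-D3(BJ)/def2-SVP in the gas phase lies 3.0 kcal/mol under the calculated value.

The other kinds of energy follow in turn. Zero-point energy enters with a barrier of 34.5 kcal/mol in electronic energy with zero-point energy above the reactant at its lowest located minimum at ωB97M-V/def2-TZVP//B3LYP-D3(BJ)/def2-SVP in the gas phase. Enthalpy gives a barrier of 34.0 kcal/mol in enthalpy above the reactant at its lowest located minimum at ωB97M-V/def2-TZVP//B3LYP-D3(BJ)/def2-SVP in the gas phase. Free energy comes next, with a barrier of 35.8 kcal/mol in free energy (harmonic, 1 atm) above the reactant at its lowest located minimum at ωB97M-V/def2-TZVP//B3LYP-D3(BJ)/def2-SVP in the gas phase. The low modes get their own treatment in a barrier of 35.3 kcal/mol in free energy (low modes after Grimme, 1 atm) above the reactant at its lowest located minimum at ωB97M-V/def2-TZVP//B3LYP-D3(BJ)/def2-SVP in the gas phase.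

For a dissolved species, the standard state of a free energy is the fixed concentration to which that free energy refers. The harmonic treatment then yields a barrier of 35.8 kcal/mol in free energy (harmonic, 1 M) above the reactant at its lowest located minimum at ωB97M-V/def2-TZVP//B3LYP-D3(BJ)/def2-SVP in the gas phase. The low-mode treatment yields a barrier of 35.3 kcal/mol in free energy (low modes after Grimme, 1 M) above the reactant at its lowest located minimum at ωB97M-V/def2-TZVP//B3LYP-D3(BJ)/def2-SVP in the gas phase.

That leaves the place where the step leads. The step has an 8.3 kcal/mol reaction energy in electronic energy between the minima at the two ends of the path at ωB97M-V/def2-TZVP//B3LYP-D3(BJ)/def2-SVP in the gas phase. The same path shows a 12.5 kcal/mol reaction energy in electronic energy between the minima at the two ends of the path at B3LYP-D3(BJ)/def2-SVP in the gas phase. The two sides show an 8.4 kcal/mol reaction energy in electronic energy between the separate, relaxed molecules of the two sides at ωB97M-V/def2-TZVP//B3LYP-D3(BJ)/def2-SVP in the gas phase. The blind forecast of 8.0 kcal/mol for the reaction energy in electronic energy between the separate, relaxed molecules of the two sides at ωB97M-V/def2-TZVP//B3LYP-D3(BJ)/def2-SVP in the gas phase lies 0.4 kcal/mol under the calculated value and counts as a hit.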